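Begin with what the forecaster could see, and what it could not. It had the structures, the list of bonds that change, the method and the medium in front of it; it had no number from the calculation. You are in the same seat now. Here is the step as drawn: `N/[CH:2]=[N:8]\[CH:4](O)[OH:3]>>N[CH:2](/[N:8]=[CH:4]/O)[OH:3]`.

What can you read off it? On the left, C4 carries two hydroxyl groups, one of them on O3, and a single bond to N8. C2 carries an amino group and a double bond to N8. On the right, O3 sits on C2, and the double bond runs between N8 and C4. So C2-O3 forms and C4-O3 breaks, while C2-N8 drops to a single bond and C4-N8 rises to a double bond. The hydroxyl group of O3 has moved from C4 to C2, across N8.

What would you make of that with no numbers at all? The forecaster pictured O3 bridging C2 and C4 in a ring of four atoms. The forecaster reasoned that the amino group on C2 and the remaining hydroxyl group on C4 would each help its own carbon. Two helped ends should keep the step rather symmetric. The forecaster judged reactant and product to be close in stability. A transition state midway along the path was expected on those two counts. The two carbon-oxygen distances at the saddle point should be alike and stretched, with the forming one the longer. The forecaster reasoned that the barrier would come from two costs: the ring of four atoms and the partial breaking of a strong carbon-oxygen bond.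

Now turn to the calculation. What sort of point is the saddle? It has a single imaginary frequency of 498i cm-1, and along the path the bonds change in one stage.

Take the old bond to begin with, the one that O3 must leave. In the reactant, O3 sits on C4, with a C4-O3 distance of 1.43 Å at the reactant end of the path. The saddle point has a C4-O3 distance of 1.96 Å at the transition state. The forecast of 1.90 Å for C4-O3 is 0.06 Å shorter than the calculated value and counts as a hit.

Next comes the new bond. In the product, O3 sits on C2, with a C2-O3 distance of 1.44 Å at the product end of the path. The saddle point has a C2-O3 distance of 2.05 Å at the transition state. The forecast of 1.95 Å for C2-O3 is 0.10 Å shorter than the calculated value and counts as a hit. Side by side, C2-O3 at the transition state, 2.05 Å, is longer than C4-O3, 1.96 Å. And the motion across the saddle point? There, of the stretching of the two forming and breaking bonds in the imaginary mode, C2-O3 makes up 52%.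

One definition for what comes next: by bond order is meant the Wiberg bond order in the IAO basis, by charge the IAO charge, at B3LYP-D3(BJ)/def2-SVP. The two carbon-oxygen bonds appear as C2-O3 with a bond order of 0.35 at the transition state and C4-O3 with a bond order of 0.39. The two bonds to nitrogen appear as C2-N8 with a bond order of 1.24 and C4-N8 with a bond order of 1.38. The migrating oxygen carries -0.56 e on O3 at the reactant end of the path and then -0.71 e on O3 at the transition state. How far has each carbon-oxygen bond come? C2-O3 has made 37% of its change in bond order, and C4-O3 has made 58% of its change in bond order. On average the two forming and breaking bonds stand at 48% of their change in bond order. The step has a synchronicity of 0.78 at the transition state. And the look of the transition state? The blind forecast that the transition state would be central holds: the saddle point is central.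

That leaves the question you would ask of any step: how high is the climb? What follows is electronic energy at ωB97M-V/def2-TZVP on geometries from B3LYP-D3(BJ)/def2-SVP in the gas phase wherever nothing else is named, with each barrier counted from the minimum at the reactant end of the path. Keeping the structures of the saddle point and of the minima on both sides as B3LYP-D3(BJ)/def2-SVP gave them, the barrier in electronic energy above the minimum at the reactant end of the path in the gas phase is 59.1 kcal/mol at B3LYP-D3(BJ)/def2-SVP, 64.4 kcal/mol at M06-2X/def2-TZVP and 60.2 kcal/mol at ωB97M-V/def2-TZVP. The blind forecast of 45.0 kcal/mol for the barrier in electronic energy above the minimum at the reactant end of the path at ωB97M-V/def2-TZVP//B3LYP-D3(BJ)/def2-SVP in the gas phase lies 15.2 kcal/mol under the calculated value.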